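Problem as set: `C#[C:1][O:7][C:4](=O)[NH:2]N>>O=[C:4]=[O:7].C#[C:1][NH:2]N`. The reactant `C#COC(=O)NN` gives `O=C=O` and `C#CNN` in a single step. How high is the barrier, and what is the reaction energy? Convention for the answer: what follows is electronic energy at B3LYP-D3/TZVP in the gas phase wherever nothing else is named, with each barrier counted from the reactant as the data set optimised it on its own. The energies are the RGD1 data set's own, at B3LYP-D3/TZVP; the set assigned the saddle point to this reaction with a trained classifier and reports no path followed from it at a DFT level; bond orders and charges are ours, at B3LYP-D3(BJ)/def2-SVP on the data set's geometries.

Solution, beginning with the drawn structures. In the reactant the ethynyl carbon C1 hangs on O7, O7 is bonded to the carbonyl carbon C4, and C4 carries N2, which bears one hydrogen and the terminal amino group. In the products C1 sits on N2, and C4 and O7 belong to carbon dioxide. So the bookkeeping is this: N2-C1 forms, O7-C1 breaks, N2-C4 breaks. In the drawing, C4-O7 rises to a double bond. The four reacting atoms C1, O7, C4 and N2 make a ring of four atoms at the transition state. The ethynyl group changes its anchor from oxygen to nitrogen while carbon dioxide is cut out.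

Question one: how costly is the step? The forecaster reasoned that a four-membered cyclic arrangement would give the migrating carbon poorly directed bonding, and it expected an expensive step. The forecaster argued that the alkyne carbon could accept the lone pair of the nitrogen in an addition-like manner, which should make the cost smaller than for a saturated migrating carbon. It thought the neighbouring amino nitrogen would make the attacking nitrogen a stronger nucleophile. For this case the calculation gives a barrier of 55.2 kcal/mol in electronic energy at B3LYP-D3/TZVP in the gas phase (above the reactant as the data set optimised it on its own). On the height: the blind forecast of 47.0 kcal/mol for the barrier in electronic energy at B3LYP-D3/TZVP in the gas phase (above the reactant as the data set optimised it on its own) came out 8.2 kcal/mol too low.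

Question two: what does the geometry at the saddle point look like? The forecaster reasoned that negative character developing on the departing oxygen would be stabilised by the adjacent carbonyl. It therefore expected a stretched oxygen-carbon contact, and it expected the new nitrogen-carbon contact to be longer still. The calculated geometry has 1.70 Å for N2-C1 and 1.48 Å for O7-C1 and 1.49 Å for N2-C4 at the transition state. On the forming contact: the forecast of 1.98 Å for N2-C1 came out 0.28 Å too long. On the breaking one: the forecast of 1.88 Å for O7-C1 came out 0.40 Å too long.

Question three: how far has each bond come? A note on definitions for later: charges are IAO charges and bond orders are Wiberg bond orders in the IAO basis, at B3LYP-D3(BJ)/def2-SVP on the data set's geometries. The calculation shows an N2-C1 bond order of 0.58 at the transition state, an O7-C1 bond order of 0.80 and an N2-C4 bond order of 0.85. The bond that stays within carbon dioxide has a C4-O7 bond order of 1.15. Expressed as shares: N2-C1 stands at 49% of its change in bond order, O7-C1 stands at 27% of its change in bond order, and N2-C4 stands at 28% of its change in bond order. For the two breaking bonds, at the transition state, N2-C4 and O7-C1 are about equally far along. As an overall figure, on average the three forming and breaking bonds stand at 35% of their change in bond order at the transition state, and this is an early transition state.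

Question four: where does the charge sit in the ring? The calculation puts 0.11 e on C1 at the transition state, -0.30 e on O7 and 0.59 e on C4. The attacking nitrogen carries -0.13 e on N2.

Question five: what is the balance between the two sides? The calculation gives a reaction energy of -10.9 kcal/mol in electronic energy at B3LYP-D3/TZVP in the gas phase (between the molecules of the two sides, each as the data set optimised it on its own). For the back reaction, carbon dioxide plus the ethynylhydrazine, it gives a reverse barrier of 66.0 kcal/mol in electronic energy at B3LYP-D3/TZVP in the gas phase (above the separate products, each as the data set optimised it on its own).

Answer: a barrier of 55.2 kcal/mol in electronic energy at B3LYP-D3/TZVP in the gas phase (above the reactant as the data set optimised it on its own); a reaction energy of -10.9 kcal/mol in electronic energy at B3LYP-D3/TZVP in the gas phase (between the molecules of the two sides, each as the data set optimised it on its own).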